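`C[N+:8](=[NH:4])[NH-:1].CC(=O)[C:5]#[CH:7]`

The ring in which the bonds change has five atoms: N1, N8, N4, C7 and C5. Three of them come from `C[N+:8](=[NH:4])[NH-:1]`, a chain of three nitrogens. The middle atom, N8, carries a methyl group and a formal positive charge, N1 carries a formal negative charge and one hydrogen, and N4 carries one hydrogen and is joined to N8 by a double bond. The other two ring atoms come from `[CH:7]#[C:5]C(C)=O`, whose triple bond C7-C5 has a hydrogen on C7 and an acetyl group on C5.

The drawn product, `CC(=O)[C:5]1=[CH:7][NH:4][N:8](C)[NH:1]1`, shows what has to happen. N4-C7 forms and N1-C5 forms, which closes the ring. N4-N8 drops to a single bond. C7-C5, a triple bond in the reactant, is a double bond in the product, with the acetyl group still on C5 and the formal charges gone.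

Three matters are open. How high is the barrier to this ring closure? Where along the path does the transition state lie? And do N4-C7 and N1-C5 change together or one after the other?

Unless something else is named, an energy here is an electronic energy at B3LYP-D3(BJ)/def2-SVP in the gas phase, and a barrier is counted from the complex of the two partners. Bond orders are Wiberg bond orders in the IAO basis.

The thing to look at near the reactant end is the pair of gaps between the atoms that are to be joined, N4 with C7 and N1 with C5. In the calculation, at 3% of the stretch of the path in which the bonds change the electronic energy at B3LYP-D3(BJ)/def2-SVP in the gas phase is 5.2 kcal/mol above the complex of the two partners, with N4-C7 at 2.50 Å (bond order 0.09), N1-C5 at 2.66 Å (0.06).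

The next place of interest is the saddle point, and the question is where it stands on the path. On the computed path, the transition state comes at 42% of the stretch of the path in which the bonds change, and judged by how far the bond changes have come, the transition state is early. For its height, the calculation gives a 14.9 kcal/mol barrier in electronic energy above the complex of the two partners at B3LYP-D3(BJ)/def2-SVP in the gas phase. Beside it stands a 17.4 kcal/mol barrier in electronic energy above the complex of the two partners at ωB97M-V/def2-TZVP//B3LYP-D3(BJ)/def2-SVP in the gas phase.

Beyond the saddle point, attention returns to the same two gaps and to the bond orders across them. Here the optimised path has it that at 50% of the stretch of the path in which the bonds change the electronic energy at B3LYP-D3(BJ)/def2-SVP in the gas phase is 13.7 kcal/mol above the complex of the two partners, with N4-C7 at 1.84 Å (bond order 0.62), N1-C5 at 2.18 Å (0.40).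

The question of sequence is best put to each new bond on its own terms, by asking where along the path its change reaches the midpoint. The computed profiles of the two bonds answer this: N4-C7 is half changed at 46% of the stretch of the path in which the bonds change, and N1-C5 is half changed at 60% of that stretch. As for the form of the whole path, along the path the bonds change in one stage.

What remains is the product end, where the ring is closed and the energy of the finished structure can be read beside its two new bonds. At that end of the calculation, at 100% of the stretch of the path in which the bonds change the electronic energy at B3LYP-D3(BJ)/def2-SVP in the gas phase is 29.3 kcal/mol below the complex of the two partners, with N4-C7 at 1.46 Å (bond order 1.02), N1-C5 at 1.47 Å (1.03).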